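When `C#CC#N` meets `C/C=C/C=C/OC(C)=O`, which alkyne carbon ends up bonded to the carbon that carries the acetoxy group?

Let us put both molecules on the board and number what reacts. The diene is `CC(=O)O/[CH:1]=[CH:7]/[CH:4]=[CH:9]/C`: four carbons in a row, C1, C7, C4 and C9, with the acetoxy group on C1 and a methyl group on C9. The alkyne is `N#C[C:3]#[CH:5]`: C3 carries the cyano group and C5 carries a hydrogen. Each partner has two unlike ends. That gives us two ways to join them, and we write out both.

Path 2 is `CC(=O)O/[CH:1]=[CH:7]/[CH:4]=[CH:9]/C.N#C[C:3]#[CH:5]>>CC(=O)O[C@H:1]1[CH:7]=[CH:4][C@@H:9](C)[C:3](C#N)=[CH:5]1`. Here C9 meets C3 and C1 meets C5: C9-C3 and C1-C5 are the new bonds, and the cyano group lands beside the carbon with the methyl group. Path 1 is `CC(=O)O/[CH:1]=[CH:7]/[CH:4]=[CH:9]/C.N#C[C:3]#[CH:5]>>CC(=O)O[C@H:1]1[CH:7]=[CH:4][C@@H:9](C)[CH:5]=[C:3]1C#N`. Here C9 meets C5 and C1 meets C3: C9-C5 and C1-C3 are the new bonds, and the cyano group lands beside the carbon with the acetoxy group.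

The rest of the bookkeeping is shared. In each product a six-membered ring has closed, with two new bonds. C4-C7 rises to a double bond, while C7-C1 and C9-C4 each drop to a single bond. The triple bond between C3 and C5 is drawn as a double bond in the product.

Before we go on, let us fix our terms: by bond order is meant the Wiberg bond order in the IAO basis, by charge the IAO charge, at B3LYP-D3(BJ)/def2-SVP. Now we have three open questions. How high is each barrier? Which new bond has come further at each transition state? And how does the charge lie on the reacting carbons?

We start with the saddle points themselves. In each path the reacting atoms form a ring of six atoms, made up of C1, C7, C4, C9 and the two alkyne carbons. As for their place along the paths, the transition state is early in both paths.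

Now we turn to the heights. What follows is electronic energy at ωB97M-V/def2-TZVP on geometries from B3LYP-D3(BJ)/def2-SVP in the gas phase wherever nothing else is named, with each barrier counted from the separated molecules. Setting the two saddle points against that common reference, going from path 1 to path 2 raises the barrier in electronic energy above the separated molecules at ωB97M-V/def2-TZVP//B3LYP-D3(BJ)/def2-SVP in the gas phase by 2.4 kcal/mol, from 15.5 kcal/mol to 17.9 kcal/mol. Between the two, path 1 is favoured over path 2, of the paths computed.

What sets the two transition states apart? The two paths are about the same in the mean share of their change in bond order that the two forming bonds have made and the synchronicity, all at the transition state. We can still look at each pair of new bonds on its own terms. Of C9-C3 and C1-C5, which has come further? At the transition state of path 2, C1-C5 is further along than C9-C3. And of C9-C5 and C1-C3? C9-C5 is further along than C1-C3 at the transition state of path 1.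

Next we take the charges on the bonding carbons. C9 is the end of the diene with the methyl group, and its partner changes across the fork: C3 in one path, C5 in the other. The charge on C9 at the transition state of path 1, -0.10 e, is more negative than that at the transition state of path 2, -0.07 e. Beside that comparison stand a charge of 0.07 e on C1 at the transition state of path 2, a charge of -0.10 e on C3 and a charge of -0.14 e on C5. The matching atoms across the fork carry a charge of 0.09 e on C1 at the transition state of path 1, a charge of -0.11 e on C3 and a charge of -0.14 e on C5.

How do the two products stand against the starting molecules? The reaction energy in electronic energy between the separate, relaxed molecules of the two sides at ωB97M-V/def2-TZVP//B3LYP-D3(BJ)/def2-SVP in the gas phase on path 1, -65.2 kcal/mol, and that on path 2, -65.3 kcal/mol, are about the same. The same two saddle points carry a second pair of barriers as well, and we set it on the board beside the first: the barrier in electronic energy above the separated molecules at B3LYP-D3(BJ)/def2-SVP in the gas phase on path 1, 8.1 kcal/mol, is lower than that on path 2, 10.7 kcal/mol.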